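Student: My notes quote several barriers for one and the same cycloaddition; which number is "the barrier"?

Tutor: Begin with the molecules. In `Cl[C:3](=[CH2:1])[CH:4]=[O:9]` the chlorine sits on C3, which carries the methylene end C1 on one side and the aldehyde carbon C4 with its oxygen O9 on the other. In `C1C[CH:8]=[CH:7]1` the double bond C7-C8 is part of a four-membered ring. The product `Cl[C:3]1=[CH:4][O:9][C@@H:8]2CC[C@@H:7]2[CH2:1]1` tells what has to happen: C1-C7 forms and O9-C8 forms, C3-C4 rises to a double bond, and C1-C3, C4-O9 and C7-C8 each drop to a single bond. At the saddle point the reacting atoms form a ring of six, in the endo arrangement.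

How high is that saddle point, and how does the answer depend on the way of counting? A convention comes first: energies are given in electronic energy at ωB97M-V/def2-TZVP//B3LYP-D3(BJ)/def2-SVP in the gas phase, unless something else is named, and a barrier is counted from the separated molecules. In that convention the calculation finds a barrier of 18.8 kcal/mol in electronic energy above the separated molecules at ωB97M-V/def2-TZVP//B3LYP-D3(BJ)/def2-SVP in the gas phase.

Now we go through the kinds of energy in turn. Zero-point energy is the vibrational energy that a molecule keeps even in its lowest vibrational state. With it included, the same saddle point has a barrier of 20.6 kcal/mol in electronic energy with zero-point energy above the separated molecules at ωB97M-V/def2-TZVP//B3LYP-D3(BJ)/def2-SVP in the gas phase. The thermal terms come next, and going from electronic energy to enthalpy at B3LYP-D3(BJ)/def2-SVP in the gas phase moves the barrier, counted from the separated molecules, by 0.9 kcal/mol, which counts as about the same. Then comes the free energy, where the result is a barrier of 33.2 kcal/mol in free energy (harmonic, 1 atm) above the separated molecules at ωB97M-V/def2-TZVP//B3LYP-D3(BJ)/def2-SVP in the gas phase. What happens if the low modes are treated differently? Then one obtains a barrier of 33.4 kcal/mol in free energy (low modes after Grimme, 1 atm) above the separated molecules at ωB97M-V/def2-TZVP//B3LYP-D3(BJ)/def2-SVP in the gas phase. And what does the standard state do? Keeping that treatment of the low modes, the computed value is a barrier of 31.5 kcal/mol in free energy (low modes after Grimme, 1 M) above the separated molecules at ωB97M-V/def2-TZVP//B3LYP-D3(BJ)/def2-SVP in the gas phase.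

The other thing to vary is the level of theory, with the geometries left untouched. Set side by side, keeping the structures of the saddle point and of the minima on both sides as B3LYP-D3(BJ)/def2-SVP gave them, the barrier in electronic energy above the separated molecules in the gas phase is 11.9 kcal/mol at B3LYP-D3(BJ)/def2-SVP, 15.5 kcal/mol at B3LYP-D3(BJ)/def2-TZVP, 17.4 kcal/mol at ωB97X-D/6-311+G(d,p) and 18.8 kcal/mol at ωB97M-V/def2-TZVP. Against the geometry's own level, in electronic energy in the gas phase, the change from B3LYP-D3(BJ)/def2-SVP to B3LYP-D3(BJ)/def2-TZVP//B3LYP-D3(BJ)/def2-SVP raises the barrier, counted from the separated molecules, by 3.6 kcal/mol. Likewise, in electronic energy in the gas phase, the change from B3LYP-D3(BJ)/def2-SVP to ωB97X-D/6-311+G(d,p)//B3LYP-D3(BJ)/def2-SVP raises the barrier, counted from the separated molecules, by 5.5 kcal/mol.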